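`C=C[N:9]=[N+:4]=[N-:5].CC(=O)OC[C:7]#[C:2]C>>C=C[n:9]1[n:4][n:5][c:2](C)[c:7]1COC(C)=O`

`C=C[N:9]=[N+:4]=[N-:5].C[C:2]#[C:7]c1cccnc1>>C=C[n:9]1[n:4][n:5][c:2](C)[c:7]1-c1cccnc1`

One class holds both reactions shown: taken from left to right as drawn, either one is a 1,3-dipolar cycloaddition of an azide to an alkyne.

The one change between the two structures lies at C7: the acetoxymethyl member carries an acetoxymethyl group there, and the 3-pyridyl member carries a 3-pyridyl group. The left-hand side of each reaction holds two molecules. One is vinyl azide, its chain running from N9, which bears the vinyl group, through N4 to the terminal N5. The other is an alkyne whose triple bond joins C7 to C2, with a methyl group on C2. The right-hand side of each is a single molecule, a triazole: a five-membered ring of three nitrogens and two carbons. Its ring atoms run N9, N4, N5, C2, C7 and back to N9. The new bonds are N9-C7 and N5-C2. The triple bond at C7-C2 is gone, with a ring bond in its place, and N4-N5 is now a ring bond in place of a link in the azide chain. The changed group sits on an atom whose bonds change, on both sides: on the left it is bonded to C7 as an alkyne carbon, on the right to C7 as a ring carbon next to N9. The acetoxymethyl group is attached through its methylene carbon, the 3-pyridyl group through a ring carbon.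

The reaction energies compared are electronic ones, from the single level B3LYP-D3(BJ)/def2-SVP; for both members the reaction energy is taken between the separate, relaxed molecules of the two sides, right-hand side less left-hand side; two reaction energies within 1.0 kcal/mol of each other are too close to call; otherwise the more negative one is named as the lower; the same structures, those optimised in the gas phase, are used in both media.

The reaction energies in the gas phase are -73.6 kcal/mol (the acetoxymethyl member) and -67.8 kcal/mol (the 3-pyridyl member): the acetoxymethyl member is lower in reaction energy by 5.8 kcal/mol.

The acetoxymethyl member has a reaction energy of -73.7 kcal/mol in a conductor-like polarizable continuum model of toluene, the 3-pyridyl member one of -68.6 kcal/mol; the acetoxymethyl member's reaction energy is the lower of the two, by 5.1 kcal/mol.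

The difference, the 3-pyridyl member's reaction energy less the acetoxymethyl member's, is what a formal exchange would cost or give: the 3-pyridyl member's reaction forwards together with the acetoxymethyl member's backwards.

As the medium changes, the acetoxymethyl member's reaction energy shifts by -0.1 kcal/mol, the 3-pyridyl member's by -0.8 kcal/mol; the difference reads +5.8 kcal/mol in the gas phase and +5.1 kcal/mol in the conductor-like model of toluene and so changes by 0.7 kcal/mol.

Within the class (420 counted pairs from 327 reactions), a reaction energy shifts by 0.6 kcal/mol in the median, a difference by 0.2 kcal/mol (sizes only); eight in ten differences change by 0.6 kcal/mol at most; a lower member can be named in the gas phase in 264 pairs: in the conductor-like model of toluene the same member is lower in 237, the other in none, and the call is too close in 27; this pair was itself counted.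

In the case of one more pair from this class, the difference in the gas phase serves as the estimate in the conductor-like model of toluene, to within 0.6 kcal/mol eight times out of ten; of the 264 ranked pairs the ranking survives in 237; the 0.2 kcal/mol of a difference compares with 0.6 kcal/mol for a reaction energy on its own: at least double; the counts compare one setting with the other and give no verdict on the continuum model.

This pair: a change of 0.7 kcal/mol in the difference, outside the 0.6 kcal/mol that covers eight pairs in ten; the acetoxymethyl member stays the lower member, in the gas phase and in the conductor-like model of toluene.

How often such an estimate holds was counted on some computed cases of the class; for further cases it may hold less often.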